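Which bonds have to be made and broken between the labelled atoms of `c1coc([C:10]2=[CH:9][C:6](=[O:7])[C:4](=[O:1])[O:8]2)n1>>c1coc([C:10]([CH:9]=[C:6]=[O:7])=[O:8])n1.[C-:4]#[O+:1]`? As drawn, from left to right, this step is a loss of carbon monoxide from a furan-2,3-dione to an alpha-oxoketene. Read the two sides with me, and you find that two bonds have to break, O8-C4 and C4-C6, while no bond forms between atoms that were apart.

What is the reactant? It is a five-membered ring of C10, C9, C6, C4 and O8, with O8 as its one ring oxygen. Now look at what each ring atom bears. C4 carries O1 as a carbonyl oxygen, and C6 carries O7 as a carbonyl oxygen, which gives you two adjacent carbonyl carbons joined by C4-C6. C4 is also bonded to O8, and you can see that both bonds that break meet at C4. C9 bears one hydrogen and is joined to C10 by the carbon-carbon double bond of the ring. C10 is bonded to O8 and carries the one substituent, an oxazole ring attached through the carbon between its oxygen and its nitrogen. That oxazole ring is drawn the same on both sides, and none of its atoms bears a label.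

And what do you have on the right? C4 and O1 are now a molecule of their own, carbon monoxide, drawn with a triple bond between them, a formal minus charge on C4 and a formal plus charge on O1. The five-membered ring is gone. O8-C10 rises to a double bond, and O8 is now a ketone oxygen on C10. C9-C10 drops to a single bond. C6-C9 rises to a double bond, and C6 now bears two double bonds, one to C9 and one to O7, which is the ketene unit. C9 still bears its hydrogen.

Both barriers count from the reactant at its lowest located minimum, at B3LYP-D3(BJ)/def2-SVP, with geometries and harmonic frequencies of that level, as an ideal gas at 298.15 K and 1 atm; in this class one molecule passes through the saddle point. From electronic to Gibbs free energy a barrier adds three changes: zero-point energy, thermal enthalpy, and entropy times minus the temperature. 25.4 kcal/mol in electronic energy, 21.9 kcal/mol in free energy: a correction of -3.5 kcal/mol. By itself the entropy term is -1.6 kcal/mol: on one molecule's way to the saddle point, translation and nearly all rotation stay as they were. Four in five of 313 counted reactions of the class show a correction from -4.5 kcal/mol to -3.2 kcal/mol, median -4.0 kcal/mol; here it lies inside that range. What to try on a further reaction of the class: take off 4.0 kcal/mol, allow a margin of 0.8 kcal/mol; at least four cases in five stayed inside that. Here: 25.4 kcal/mol less 4.0 kcal/mol leaves 21.4 kcal/mol, against 21.9 kcal/mol computed: 0.5 kcal/mol apart, inside the margin.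

How often such an estimate holds was counted on some computed cases of the class; for further cases it may hold less often.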